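Question: for the rearrangement `N[C@@H:5](CO)[C:7]#[N:8]>>N[C@@H:5](CO)[N+:8]#[C-:7]`, how high is the barrier, and how does that number depend on the level at which the energy is evaluated?

Answer. The bond C5-N8 forms and the bond C5-C7 breaks. These are the only two bonds between heavy atoms that change their partners. In the reactant `N[C@@H:5](CO)[C:7]#[N:8]` the stereocentre C5 carries an amino group, a hydroxymethyl group and the cyano group, and it holds the cyano group through its carbon end, C7. In the product `N[C@@H:5](CO)[N+:8]#[C-:7]` the same two-atom unit is attached to C5 through N8. As drawn, N8 then bears a formal positive charge and the terminal C7 a formal negative charge. The triple bond between C7 and N8 is drawn on both sides of the arrow, and the amino and hydroxymethyl groups are written unchanged. The step is therefore a turning of the two-atom unit at C5, with nothing else in the molecule being rebuilt.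

Three questions are open. How high is the saddle point above the reactant? What does the product cost against the reactant? And what do other levels give for these energies when they are evaluated as single points on the saddle point and the two minima already optimised?

An energy convention is needed at this point: barriers are counted from the minimum at the reactant end of the path; unless something else is named they are given in electronic energy, in the gas phase, at B3LYP-D3(BJ)/def2-SVP. That level is also the one at which all geometries and frequencies were obtained.

For the climb out of the nitrile, the geometry's own level yields a 51.9 kcal/mol barrier in electronic energy above the minimum at the reactant end of the path at B3LYP-D3(BJ)/def2-SVP in the gas phase. The isonitrile end of the path is reached with a 16.2 kcal/mol reaction energy in electronic energy between the minima at the two ends of the path at B3LYP-D3(BJ)/def2-SVP in the gas phase.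

Next, the same method with its dispersion term left out. Here the calculation finds a 52.6 kcal/mol barrier in electronic energy above the minimum at the reactant end of the path at B3LYP/def2-SVP//B3LYP-D3(BJ)/def2-SVP in the gas phase. On the part of that term, at B3LYP-D3(BJ)/def2-SVP, in electronic energy, the D3(BJ) dispersion term moves the barrier, counted from the minimum at the reactant end of the path, by 0.7 kcal/mol, which counts as about the same. The two ends of the path are separated by a 16.5 kcal/mol reaction energy in electronic energy between the minima at the two ends of the path at B3LYP/def2-SVP//B3LYP-D3(BJ)/def2-SVP in the gas phase.

Then come the two levels with the triple-zeta basis set. The first of them returns a 50.5 kcal/mol barrier in electronic energy above the minimum at the reactant end of the path at M06-2X/def2-TZVP//B3LYP-D3(BJ)/def2-SVP in the gas phase. As for the shift, going from B3LYP-D3(BJ)/def2-SVP to M06-2X/def2-TZVP//B3LYP-D3(BJ)/def2-SVP, in electronic energy in the gas phase, lowers the barrier, counted from the minimum at the reactant end of the path, by 1.4 kcal/mol. The product end comes with a 16.1 kcal/mol reaction energy in electronic energy between the minima at the two ends of the path at M06-2X/def2-TZVP//B3LYP-D3(BJ)/def2-SVP in the gas phase.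

The second of them has a 49.1 kcal/mol barrier in electronic energy above the minimum at the reactant end of the path at ωB97M-V/def2-TZVP//B3LYP-D3(BJ)/def2-SVP in the gas phase, and for the product a 16.3 kcal/mol reaction energy in electronic energy between the minima at the two ends of the path at ωB97M-V/def2-TZVP//B3LYP-D3(BJ)/def2-SVP in the gas phase. Against the geometry's own level, going from B3LYP-D3(BJ)/def2-SVP to ωB97M-V/def2-TZVP//B3LYP-D3(BJ)/def2-SVP, in electronic energy in the gas phase, lowers the barrier, counted from the minimum at the reactant end of the path, by 2.8 kcal/mol.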